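In the ring of `C[c:10]1[n:2][n:9][cH:6][n:4][n:3]1`, C10 carries a methyl group and C6 a hydrogen, and ring nitrogens flank both carbons: N2 and N3 at C10, N9 and N4 at C6. The alkene `CO/[CH:7]=[CH:5]/C=O` has a methoxy group and a hydrogen on C7 and a formyl group and a hydrogen on C5, with the methoxy and formyl groups trans across C7-C5. The product side is the single molecule `CO[C@H:7]1[C@@:10]2(C)[N:2]=[N:9][C@H:6]([N:4]=[N:3]2)[C@@H:5]1C=O`. As drawn, from left to right, this step is a Diels-Alder reaction of an azine with an alkene. Two bonds form, C10-C7 and C6-C5, and the drawing shows no bond lost between any pair of atoms. C7-C5 drops to a single bond. N2-N9 rises to a double bond, and N3-N4 rises to a double bond. C10-N2 drops to a single bond, and likewise C10-N3, N4-C6 and N9-C6. In the product, C10 and C6 are bridgeheads joined by three bridges: N2-N9, N3-N4 and C7-C5. C10 is bonded to its methyl carbon, N2, N3 and C7, and C6 to its hydrogen, N9, N4 and C5. The configuration is defined as drawn at C10, C6, C7 and C5. One set of geometries, optimised at B3LYP-D3(BJ)/def2-SVP, serves both levels; reaction energies are differences between the separate, relaxed molecules of the two sides; electronic energies in the gas phase are used throughout. For this step the calculation gives a reaction energy of -8.8 kcal/mol at B3LYP-D3(BJ)/def2-SVP and of -13.6 kcal/mol at ωB97M-V/def2-TZVP; the shift is -4.8 kcal/mol. Over 586 counted steps of this class, the shift has a median of -3.8 kcal/mol, eight of ten from -5.1 kcal/mol to -2.7 kcal/mol; among those counted, this step lies inside that span. For a further step of this class, the class's rule gives its reaction energy at ωB97M-V/def2-TZVP as the one at B3LYP-D3(BJ)/def2-SVP less 3.8 kcal/mol, allowing 1.3 kcal/mol, that span's farthest reach from its median; the margin is on the shift between the two levels alone, not on how accurate either level is. Applied to this step, the rule turns -8.8 kcal/mol into -12.6 kcal/mol (less 3.8 kcal/mol); the value computed at ωB97M-V/def2-TZVP is -13.6 kcal/mol, 1.0 kcal/mol away, inside the margin.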